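On the board we have `CCC[C:8]#[C:4][CH2:9][S:2][CH:1]=[CH2:7]` on the left. A propyl group sits on C8, one carbon of the alkyne. The other alkyne carbon, C4, carries the methylene C9, and C9 is bonded to S2. S2 also carries the vinyl group, with C1 next to sulfur and C7 as its methylene end. On the right we draw `CCC[C:8]([CH2:7][CH:1]=[S:2])=[C:4]=[CH2:9]`. There C8 still carries the propyl group and now also C7, while C8, C4 and C9 make up the allene.

C7 and C8 are the two ends that meet, so C7-C8 forms, and S2-C9 breaks. C1-S2 rises to a double bond, C9-C4 rises to a double bond and C7-C1 drops to a single bond. C4-C8 is drawn triple on the left and double on the right. The step drawn here, read from left to right, is a propargyl Claisen-type [3,3]-sigmatropic rearrangement to an allene. The reacting atoms C7, C1, S2, C9, C4 and C8 form a ring of six atoms at the transition state.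

From the structures one would expect a single cyclic transition state, and the forecaster reasoned that the step would run in one stage with no intermediate. The forecaster thought the carbon-sulfur bond long and weak, and it expected S2-C9 to break ahead of the formation of C7-C8. The forecaster judged the overall change close to thermoneutral, and it expected a central transition state near the middle of the path. The forecaster expected a barrier below that of the oxygen analogue.

Now we turn to the calculation. Unless the sentence names something else, read every energy as electronic energy at B3LYP-D3(BJ)/def2-SVP in the gas phase and every barrier as measured from the minimum at the reactant end of the path. Bond orders are Wiberg bond orders in the IAO basis and charges are IAO charges. The pair to watch is C7-C8 and S2-C9. Once 23% of the stretch of the path in which the bonds change lies behind, the electronic energy at B3LYP-D3(BJ)/def2-SVP in the gas phase has come to 14.7 kcal/mol above the minimum at the reactant end of the path; C7-C8 measures 2.47 Å (bond order 0.09), S2-C9 measures 2.02 Å (0.80).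

Where does the transition state lie? The transition state comes at 48% of the stretch of the path in which the bonds change. The blind forecast that the transition state would be central holds: the two forming and breaking bonds have made 46% of their change in bond order at the transition state, on average: by that measure (under 40% early, over 60% late) it is central; where it lies on the way, in per cent of the stretch, is another measure.

How high is the pass? Here we get a 28.1 kcal/mol barrier at ωB97M-V/def2-TZVP//B3LYP-D3(BJ)/def2-SVP in the gas phase, in electronic energy, above the minimum at the reactant end of the path. Beside it stands a 22.1 kcal/mol barrier at B3LYP-D3(BJ)/def2-SVP in the gas phase, in electronic energy, above the minimum at the reactant end of the path. The blind forecast of 27.0 kcal/mol for the barrier in electronic energy above the minimum at the reactant end of the path at B3LYP-D3(BJ)/def2-SVP in the gas phase came out 4.9 kcal/mol too high.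

In what order do the two bonds go? The blind forecast that S2-C9 would change before C7-C8 along the path stays open: the calculation does not settle it. S2-C9 has made half of its change by 48% of the stretch of the path in which the bonds change, and C7-C8 has made half of its change by 53% of that stretch.

How many stages does the path run through? The blind forecast that the path would run in one stage holds: along the path the bonds change in one stage.

Next we return to C7-C8 and S2-C9. Once 97% of the stretch of the path in which the bonds change lies behind, the electronic energy at B3LYP-D3(BJ)/def2-SVP in the gas phase has come to 2.4 kcal/mol above the minimum at the reactant end of the path; C7-C8 measures 1.57 Å (bond order 0.91), S2-C9 measures 2.92 Å (0.04). The point at 97% of that stretch is not the path's end: its energy stands 7.5 kcal/mol above the minimum at the product end of the path. The step as a whole comes out at a -5.1 kcal/mol reaction energy at B3LYP-D3(BJ)/def2-SVP in the gas phase, in electronic energy, between the minima at the two ends of the path.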